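The bonds that have to be made and broken are read from the labelled reaction `COC(=O)[C:2]1=[C:6](C(F)(F)F)[C@:5]2(Cl)[C:11](=O)[O:8][C@H:9]1[CH:7]=[CH:1]2>>O=[C:11]=[O:8].COC(=O)[c:2]1[cH:9][cH:7][cH:1][c:5](Cl)[c:6]1C(F)(F)F`. The step drawn here, read from left to right, is a retro-Diels-Alder loss of carbon dioxide from the bicyclic adduct of a 2-pyrone and an alkyne. Two bonds break, C5-C11 and C9-O8, and both belong to the lactone bridge of the reactant. This bridge, made up of C11 with its carbonyl oxygen and of O8, spans the bridgehead carbons C5 and C9. C5 bears a chlorine atom and is also bonded to C1 and C6. C9 bears a hydrogen atom and is also bonded to C2 and C7. The two remaining bridges are the double bonds C6-C2, with the trifluoromethyl group on C6 and the methyl ester group on C2, and C1-C7, with a hydrogen atom on each carbon. Each ring of the bicyclic skeleton is six-membered. Cleavage of the lactone bridge gives two molecules. O8-C11 rises to a double bond, and C11 with its two oxygen atoms is carbon dioxide. The carbons C5, C6, C2, C9, C7 and C1 now make up a benzene ring, with the chlorine atom on C5 and the hydrogen atom on C9 as ring substituents: C5-C1, C5-C6, C7-C9 and C9-C2 gain double-bond character, and the double bonds C1-C7 and C6-C2 become ring bonds of the benzene. Measured from the reactant at its lowest located minimum, the two barriers share one level, B3LYP-D3(BJ)/def2-SVP in the gas phase, which also gave geometries and harmonic frequencies; in this class one molecule passes through the saddle point. The zero-point energy is the vibrational energy left at absolute zero; the saddle point's share less the starting point's is added to the electronic barrier. The electronic barrier of this step, 15.8 kcal/mol, becomes 14.1 kcal/mol with zero-point energy: the correction amounts to -1.7 kcal/mol. 356 of this class's steps give a median correction of -1.7 kcal/mol; their middle four fifths span -1.9 kcal/mol to -1.5 kcal/mol; the step told here lies inside that range. With 1.7 kcal/mol taken off, the electronic barrier met the barrier with zero-point energy within 0.2 kcal/mol in at least four of five counted steps; the same serves for a further step of the class. On this step the rule predicts 14.1 kcal/mol, the calculation finds 14.1 kcal/mol, 0.0 kcal/mol away, inside the margin.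

How often such an estimate holds was counted on some computed cases of the class; for further cases it may hold less often.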